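Both partners, as drawn, carry their substituents directly on or beside the reacting atoms. In `CC(=O)/[CH:9]=[N+:8](\C)[CH2-:4]` the reacting unit is the sequence C9, N8, C4. C9 bears one hydrogen and an acetyl group, so a carbonyl group stands directly on a reacting carbon. N8, the middle atom, carries a methyl group and the formal positive charge, and it is joined to C9 by a double bond as drawn. C4 is a methylene end that carries the formal negative charge and has no substituent. In `COC(=O)O[CH:1]=[CH2:5]` the reacting unit is the double bond C1-C5. C1 bears one hydrogen and the methoxycarbonyloxy group, attached through an oxygen atom, and C5 is a bare methylene end.

The whole change as drawn is `CC(=O)/[CH:9]=[N+:8](\C)[CH2-:4].COC(=O)O[CH:1]=[CH2:5]>>COC(=O)O[C@H:1]1[CH2:4][N:8](C)[C@@H:9](C(C)=O)[CH2:5]1`.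

As drawn, from left to right, this step is a 1,3-dipolar cycloaddition of an azomethine ylide to an alkene.

Two bonds form, C9-C5 and C4-C1. C5-C1 and N8-C9 each drop to a single bond. The drawn product, `COC(=O)O[C@@H:1]1[CH2:5][C@H:9](C(C)=O)[N:8](C)[CH2:4]1`, contains a five-membered ring with one nitrogen atom. The acetyl, methyl and methoxycarbonyloxy groups all stay in place on it, on C9, N8 and C1, and C9 and C1 appear there as stereocentres. The transition state treated in the calculation is endo, with the methoxycarbonyloxy group as the reference group. It is also s-cis, which refers to the carbonyl group on C9: its oxygen lies on the same side of its bond to C9 as the double bond to N8.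

In what follows, the level is B3LYP-D3(BJ)/def2-SVP in the gas phase, the energies are given in electronic energy and a barrier is counted from the complex of the two partners, unless something else is named. In addition, bond orders are Wiberg bond orders in the IAO basis. The path has a single stage.

The pairs of atoms to watch along the path are C9 with C5 and C4 with C1. 26% into the stretch of the path in which the bonds change, the electronic energy at B3LYP-D3(BJ)/def2-SVP in the gas phase stands at 6.6 kcal/mol above the complex of the two partners; C9-C5 is 2.55 Å long (bond order 0.17), C4-C1 is 2.38 Å long (0.21).

Where does the transition state lie? 37% of the stretch of the path in which the bonds change lies before the transition state.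

Is this transition state early or late? Early or late is judged here by the bond orders: on average the two forming bonds have come 30% of their way at the transition state (early under 40%, late over 60%), which makes it early; the place on the way, in per cent of the stretch, is a second measure.

How high does it stand? The climb comes out as a 7.6 kcal/mol barrier at B3LYP-D3(BJ)/def2-SVP in the gas phase, in electronic energy, above the complex of the two partners. Beside it stands a 9.3 kcal/mol barrier at ωB97M-V/def2-TZVP//B3LYP-D3(BJ)/def2-SVP in the gas phase, in electronic energy, above the complex of the two partners.

Beyond the saddle point, the same pairs, C9 with C5 and C4 with C1, are the ones to read again. 75% into the stretch of the path in which the bonds change, the electronic energy at B3LYP-D3(BJ)/def2-SVP in the gas phase stands at 13.7 kcal/mol below the complex of the two partners; C9-C5 is 2.08 Å long (bond order 0.69), C4-C1 is 1.72 Å long (0.86).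

The path goes on beyond the point at 75% of that stretch: the energy there is still 29.3 kcal/mol above the minimum at the product end of the path. The step has a -43.0 kcal/mol reaction energy at B3LYP-D3(BJ)/def2-SVP in the gas phase, in electronic energy, between the minima at the two ends of the path. For steps of this kind the more reliable ωB97M-V/def2-TZVP puts the reaction energy about 9 kcal/mol lower than B3LYP-D3(BJ)/def2-SVP does, which would make it about -52 kcal/mol for this step.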